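The bonds we have to make in `C=CC[N:3]=[N+:1]=[N-:2].N#C[C:7]#[C:5]C#N>>C=CC[n:3]1[n:1][n:2][c:5](C#N)[c:7]1C#N` are N3-C7 and N2-C5, two new bonds, and the drawing breaks none. Let us read the structures slowly, one at a time. On the left stands `C=CC[N:3]=[N+:1]=[N-:2]`, a chain of three nitrogens in the order N3, N1, N2, with a formal positive charge on N1 and a formal negative charge on N2. N3 also carries a three-carbon chain that ends in a carbon-carbon double bond. Beside it stands `N#C[C:7]#[C:5]C#N`, where C7 and C5 are joined by a triple bond and each of them carries one cyano group.

On the right we have `C=CC[n:3]1[n:1][n:2][c:5](C#N)[c:7]1C#N`. Its ring has five members, three nitrogens and two carbons, and both cyano groups remain on it. In that ring N1 sits between N3 and N2, C5 and C7 are neighbours, N3 is bonded to C7, and N2 is bonded to C5. The three-carbon chain with its double bond stays on N3 as drawn. C7-C5 stands as a triple bond on the left and as a ring bond on the right, while N1-N2 belongs to the nitrogen chain on the left and to the ring on the right.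

As drawn, from left to right, this step is a 1,3-dipolar cycloaddition of an azide to an alkyne.

Two things stay open for us: the height of the climb and the place of the transition state. Before any energy goes on the board, we fix our footing: what follows is electronic energy at B3LYP-D3(BJ)/def2-SVP in the gas phase, with each barrier counted from the complex of the two partners, wherever nothing else is named. For the bonds, by bond order is meant the Wiberg bond order in the IAO basis, by charge the IAO charge.

Now we mark the pairs N3-C7 and N2-C5 on the board and walk along the path. The point at 1% of the stretch of the path in which the bonds change has an electronic energy at B3LYP-D3(BJ)/def2-SVP in the gas phase of 8.7 kcal/mol above the complex of the two partners, with 2.42 Å for N3-C7 (bond order 0.08), 2.65 Å for N2-C5 (0.06).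

How high is the climb? The calculation finds a barrier of 15.6 kcal/mol at B3LYP-D3(BJ)/def2-SVP in the gas phase, in electronic energy, above the complex of the two partners. Beside it stands a barrier of 17.4 kcal/mol at ωB97M-V/def2-TZVP//B3LYP-D3(BJ)/def2-SVP in the gas phase, in electronic energy, above the complex of the two partners.

Where does the transition state lie? At the transition state the two forming bonds stand, on average, at 22% of their change in bond order; under 40% counts as early and over 60% as late, so it is early; the per cent of the stretch measures something else, the place on the way. The path runs in one stage.

Now we go over to the far side of the saddle and look at N3-C7 and N2-C5 again. The point at 51% of the stretch of the path in which the bonds change has an electronic energy at B3LYP-D3(BJ)/def2-SVP in the gas phase of 10.4 kcal/mol above the complex of the two partners, with 1.86 Å for N3-C7 (bond order 0.58), 2.07 Å for N2-C5 (0.49).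

At 51% of that stretch the path is not yet at its end: the energy there lies 75.6 kcal/mol above the minimum at the product end of the path. The calculation gives a -65.2 kcal/mol reaction energy at B3LYP-D3(BJ)/def2-SVP in the gas phase, in electronic energy, between the minima at the two ends of the path.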